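`C1CC1[C:3]([CH:4]=[CH2:5])=[CH2:1].O=C[C:6](F)=[CH2:9]`

One position changes in this series, the group on C3 of the diene, and six groups are tried there: cyclopropyl, methylsulfonyl, acetoxy, methyl, ethyl and trifluoromethyl. Take the cyclopropyl member as drawn: `C1CC1[C:3]([CH:4]=[CH2:5])=[CH2:1].O=C[C:6](F)=[CH2:9]>>O=C[C@@:6]1(F)[CH2:5][CH:4]=[C:3](C2CC2)[CH2:1][CH2:9]1`. Every member meets the same partner, `[CH2:9]=[C:6](F)C=O`, whose C6 carries the fluorine and the formyl group and whose C9 is a plain methylene end. Two bonds form, C5-C6 and C1-C9, and they close a six-membered ring. In that ring C3-C1, C5-C4 and C6-C9 each drop to a single bond, and C4-C3 rises to a double bond.

C3 itself takes part in neither new bond, though it is joined directly to C1 and to C4, and the varied group stays on it from start to finish. Sorted by the atom bonded to C3, the members fall into three groups. Four attach through carbon: cyclopropyl, methyl, ethyl and trifluoromethyl, the last drawn as `C=CC(=C)C(F)(F)F`. The methylsulfonyl member attaches through sulfur, `C=CC(=C)S(C)(=O)=O`, and the acetoxy member through oxygen, `C=CC(=C)OC(C)=O`.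

How high is the climb for each group, and what else changes from member to member along with it? For the energies, energies are given in electronic energy at ωB97M-V/def2-TZVP//B3LYP-D3(BJ)/def2-SVP in the gas phase and a barrier is counted from the separated molecules, unless something else is named. In rising order of the barrier in electronic energy above the separated molecules at ωB97M-V/def2-TZVP//B3LYP-D3(BJ)/def2-SVP in the gas phase: the methylsulfonyl member, 13.8 kcal/mol; the cyclopropyl member, 14.9 kcal/mol; the ethyl member, 16.1 kcal/mol, and the trifluoromethyl member, 16.3 kcal/mol, and the acetoxy member, 16.4 kcal/mol, and the methyl member, 17.0 kcal/mol, about the same. The series spans a range of 3.2 kcal/mol between the lowest and the highest value of the barrier in electronic energy above the separated molecules at ωB97M-V/def2-TZVP//B3LYP-D3(BJ)/def2-SVP in the gas phase in the series.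

Now the reaction energies, from the two separate molecules to the ring. The calculation finds a reaction energy for the cyclopropyl member of -49.2 kcal/mol in electronic energy between the separate, relaxed molecules of the two sides at ωB97M-V/def2-TZVP//B3LYP-D3(BJ)/def2-SVP in the gas phase. Beside it stands a reaction energy for the methylsulfonyl member of -53.3 kcal/mol in electronic energy between the separate, relaxed molecules of the two sides at ωB97M-V/def2-TZVP//B3LYP-D3(BJ)/def2-SVP in the gas phase. Then comes a reaction energy for the acetoxy member of -50.1 kcal/mol in electronic energy between the separate, relaxed molecules of the two sides at ωB97M-V/def2-TZVP//B3LYP-D3(BJ)/def2-SVP in the gas phase. Next is a reaction energy for the methyl member of -50.0 kcal/mol in electronic energy between the separate, relaxed molecules of the two sides at ωB97M-V/def2-TZVP//B3LYP-D3(BJ)/def2-SVP in the gas phase. The ethyl group brings a reaction energy for the ethyl member of -50.3 kcal/mol in electronic energy between the separate, relaxed molecules of the two sides at ωB97M-V/def2-TZVP//B3LYP-D3(BJ)/def2-SVP in the gas phase. The series closes with a reaction energy for the trifluoromethyl member of -52.6 kcal/mol in electronic energy between the separate, relaxed molecules of the two sides at ωB97M-V/def2-TZVP//B3LYP-D3(BJ)/def2-SVP in the gas phase. Does the reaction energy go along with the barrier here?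
Among the six members, in four of the six pairs that differ in both, the lower barrier in electronic energy above the separated molecules at ωB97M-V/def2-TZVP//B3LYP-D3(BJ)/def2-SVP in the gas phase goes with the lower reaction energy between the separate, relaxed molecules of the two sides, in the other two with the higher: the two do not go one way together; in three further pairs the barrier differs though the reaction energy does not.
Next come the two new bonds at the transition state.

For this, charges are IAO charges and bond orders are Wiberg bond orders in the IAO basis, at B3LYP-D3(BJ)/def2-SVP. The transition state is early in all six members. Which of the two new bonds has come further? At the transition state of the methylsulfonyl member, C5-C6 is less advanced than C1-C9. In numbers, C5-C6 has made 17% of its change in bond order at the transition state of the methylsulfonyl member, and C1-C9 has made 48% of its change in bond order. Turning to the acetoxy group, C1-C9 is further along than C5-C6 at the transition state of the acetoxy member. There, C5-C6 has made 15% of its change in bond order at the transition state of the acetoxy member, and C1-C9 has made 51% of its change in bond order.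

What about the charge on C6, the carbon with the fluorine and the formyl group? The optimised structures have C6 with a charge of 0.21 e at the transition state of the cyclopropyl member, C6 with a charge of 0.25 e at the transition state of the methylsulfonyl member and C6 with a charge of 0.22 e at the transition state of the acetoxy member. Beside these stand C6 with a charge of 0.22 e at the transition state of the methyl member, C6 with a charge of 0.22 e at the transition state of the ethyl member and C6 with a charge of 0.24 e at the transition state of the trifluoromethyl member.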